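`Cc1cc(=O)n(-c2ccc(F)cc2)nc1C(=O)Nc1cccc(C(=O)N(C)C)[c:3]1[O-:8].C[CH2:2][Br:6]`

A: Begin at the reacting atoms. O8 carries the formal negative charge and sits on ring carbon C3. Both ring neighbours of C3 bear substituents: one holds the dimethylamide group, the other the amide nitrogen that links to the second ring. In the other molecule, C2 is a methylene carbon bearing a methyl group and Br6.

B: Write out the whole step.

A: The step as drawn: `Cc1cc(=O)n(-c2ccc(F)cc2)nc1C(=O)Nc1cccc(C(=O)N(C)C)[c:3]1[O-:8].C[CH2:2][Br:6]>>Cc1cc(=O)n(-c2ccc(F)cc2)nc1C(=O)Nc1cccc(C(=O)N(C)C)[c:3]1[O:8][CH2:2]C.[Br-:6]`

B: What class is that?

A: As drawn, from left to right, this step is a displacement of halide from an alkyl halide by an aryloxide.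

B: And the bonds?

A: O8-C2 forms and C2-Br6 breaks, and the bromine leaves as an anion.

B: How high is the barrier, then? Which kind of energy is meant, and from which zero? Does one number describe it?

A: To fix the terms, unless something else is named, an energy here is an electronic energy from OrbMol v2 in the gas phase and a barrier is counted from the separated molecules. OrbMol v2, a neural network potential taught on ωB97M-V/def2-TZVPD results, gave the structures and energies; only one starting conformer was followed. On that basis the step has a barrier that comes to 7.5 kcal/mol above the separated molecules, in electronic energy.

B: What happens to that number in free energy?

A: Going from electronic energy to free energy (low modes after Grimme, 1 atm) raises the barrier, counted from the separated molecules, by 12.8 kcal/mol. The step then has a barrier that comes to 20.3 kcal/mol above the separated molecules, in free energy (low modes after Grimme, 1 atm).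

B: What does the treatment after Grimme do?

A: Each vibration's entropy is placed between that of a harmonic oscillator and that of a free rotor, closer to the rotor the softer the vibration, while zero-point energy and enthalpy stay harmonic.

B: And with the other standard state?

A: Going from electronic energy to free energy (low modes after Grimme, 1 M) raises the barrier, counted from the separated molecules, by 10.9 kcal/mol. The step then has a barrier that comes to 18.4 kcal/mol above the separated molecules, in free energy (low modes after Grimme, 1 M).

B: From where else can the count begin?

A: The step also has a barrier that comes to 20.1 kcal/mol above the complex of the two partners, in electronic energy. Counted from the complex of the two partners the barrier in electronic energy is 12.6 kcal/mol higher than counted from the separated molecules.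

B: And the free energy on that count?

A: There the step has a barrier that comes to 19.2 kcal/mol above the complex of the two partners, in free energy (low modes after Grimme, 1 atm).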